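Study note on the pyridone step. The forecaster saw the structures, the list of bonds that change and what was asked; it saw none of the calculated energies, lengths or bond orders. The reaction as drawn: `[nH:5]1[c:2](cccc1)=[O:8].CC(C)(C)O[C@@:6](Oc1ccccc1)([N@@H+:9]1CCc2ccccc2[C@@H]1C1CC1)[O-:10]>>c1cc(O[C@@:6]([OH:10])([N:9]2[C@@H](C3CC3)c3c(cccc3)CC2)OC(C)(C)C)ccc1.[c:2]1([OH:8])cccc[n:5]1`. In kind, the step is a proton relay via 2-pyridone that turns a zwitterionic tetrahedral adduct into the neutral form.

Reading the drawing: the pyridone carries H5 on its ring nitrogen N5 and a carbonyl oxygen O8 on C2. The substrate has C6 bonded to O10, which bears the negative charge, and to N9, which bears the positive charge and H9. C6 also holds a tert-butoxy group and a phenoxy group. N9 is part of a six-membered ring fused to a benzene ring, and the carbon next to N9 in that ring bears a cyclopropyl group. Two bonds form, O10-H5 and H9-O8, and two break, N9-H9 and N5-H5. In one product O10 carries the former H5 and N9 is neutral. The other product is `[c:2]1([OH:8])[n:5]cccc1`, with the former H9 on O8.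

The forecaster reasoned that the pyridone would bridge the two charged centres of the substrate through weak contacts. It reasoned that charge separation in the gas phase would be very costly. The forecaster expected those contacts to be the only thing stabilising it. The alkoxide O10 should be strongly basic, and it should pull hard on the acidic hydrogen H5 among the reactants. The forecaster judged that neutralising the charges would make the step strongly exothermic. The pyridone's change of tautomer should cost something, but that should leave the step strongly exothermic. The forecaster concluded that the barrier should be very small and the transition state early. The barrier was thought to be essentially the cost of shifting a proton within a short weak contact. At the transition state H5 should sit near the middle between N5 and O10, slightly closer to N5.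

Turning to energies, the zero is the reactant-side minimum, with gas-phase electronic energy; in that minimum the molecules form one complex. The origin of the structures and energies is a neural network potential, OrbMol v2. The computation yields a 7.1 kcal/mol barrier for this step. The blind forecast of 3.0 kcal/mol for the barrier lies 4.1 kcal/mol under the calculated value. The start is one located arrangement of the partners, in one conformer, which need not be the lowest.

Now the geometry, beginning with H9. The reactants have N9-H9 of length 1.04 Å at the reactant end of the path, and the transition state has N9-H9 at 1.18 Å at the transition state with H9-O8 measuring 1.34 Å at the saddle. The product has H9-O8 measuring 0.99 Å at the product end. Note that bond orders are Wiberg's, from GFN2-xTB. Around H9, the saddle point shows N9-H9 with a bond order of 0.57 at the saddle point and H9-O8 with a bond order of 0.31. Around H5, it shows O10-H5 with a bond order of 0.64 and N5-H5 with a bond order of 0.21. Of the carbon-oxygen bonds, it has C6-O10 with a bond order of 1.08 and O8-C2 with a bond order of 1.32.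

Now the distances around H5. The product has O10-H5 at 1.00 Å at the path's product end, and the transition state has an O10-H5 separation of 1.06 Å at the saddle. The forecast of 1.30 Å for O10-H5 is 0.24 Å longer than the calculated value. On the nitrogen side, the reactants have an N5-H5 length of 1.04 Å at the start of the path, and the transition state has N5-H5 measuring 1.50 Å at the saddle. The guess of 1.22 Å for N5-H5 is 0.28 Å shorter than the calculated value. The potential imitates ωB97M-V with def2-TZVPD. A correction fitted to DFT on similar steps lowered the energy of the saddle point by three tenths of a kcal/mol. Electronic energies hold no zero-point energy, and a hydrogen moves in this step.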